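`C[O:5][C@:4]1(C)[N:3]=[N:1]1>>C[O:5][C:4]C.[N:3]#[N:1]`

`CC(=O)[O:5][C@:4]1(C)[N:3]=[N:1]1>>CC(=O)[O:5][C:4]C.[N:3]#[N:1]`

Read from left to right, both reactions drawn here are of one class: each is a loss of dinitrogen from a diazirine to a carbene.

The reactants of the methoxy member and the acetoxy member both contain a three-membered ring of one carbon and two nitrogen atoms, the diazirine ring. Its carbon, C4, bears a methyl group in each molecule and is bonded to N3 and N1, which are joined by a double bond. In both reactions the bonds C4-N3 and C4-N1 break, no new bond forms between atoms, and N3-N1 rises to a triple bond. The one group that is changed sits directly on C4, the atom at which both breaking bonds meet: the methoxy member carries a methoxy group there and the acetoxy member an acetoxy group, each attached through O5. The products of each reaction are dinitrogen, made up of N3 and N1, and a carbene centred on C4, which keeps its methyl group and its bond to O5.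

The two barriers have one kind of zero: the reactant at its lowest located minimum; every barrier below is computed at B3LYP-D3(BJ)/def2-SVP in the gas phase; gaps of 1.0 kcal/mol or less are left uncalled; both kinds of energy are asked on one set of geometries, optimised at B3LYP-D3(BJ)/def2-SVP, with the harmonic frequencies from there; 298.15 K and 1 atm, ideal gas, are the conditions of the free energies. In electronic energy, the methoxy member has a barrier of 27.5 kcal/mol and the acetoxy member one of 34.5 kcal/mol; the gap is 7.0 kcal/mol, and the lower barrier is the methoxy member's. For the methoxy member the barrier in free energy is 26.2 kcal/mol, for the acetoxy member it is 32.0 kcal/mol; the gap is 5.8 kcal/mol, and the lower barrier is the methoxy member's. The change from electronic energy to free energy moves the methoxy member's barrier by -1.3 kcal/mol and the acetoxy member's by -2.5 kcal/mol; with its sign, as the acetoxy member's barrier less the methoxy member's, the gap reads +7.0 kcal/mol and then +5.8 kcal/mol: a move of 1.2 kcal/mol. Taking the counted pairs of the class together, 102 pairs of 78 reactions, the sizes of the moves have these medians: 2.3 kcal/mol for a barrier, 0.5 kcal/mol for a gap; for eight of ten gaps the move is 1.2 kcal/mol or less; the order that is called in electronic energy, in 60 pairs, stands in free energy in 50, is turned round in none and is too close to call in 10; this pair is one of those counted. For a further pair of this class, carry the gap over from electronic energy to free energy unchanged and allow 1.2 kcal/mol, which covers eight cases of ten; the barriers themselves move at least twice as far: 2.3 kcal/mol in the median against 0.5 kcal/mol; what is counted is how the change of the kind of energy carries through a pair, not the error of the harmonic treatment. For this pair the gap's move is 1.2 kcal/mol: within the 1.2 kcal/mol of eight in ten; the order of the two holds, with the methoxy member the lower in electronic energy as in free energy.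

How often such an estimate holds was counted on some computed cases of the class; for further cases it may hold less often.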